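I start with what is drawn: `Fc1ccc([C:7]#[N+:4][CH2-:9])cc1.Fc1ccc([C:1]#[CH:6])cc1>>Fc1ccc([C:7]2=[N:4][CH2:9][C:1](c3ccc(F)cc3)=[CH:6]2)cc1`. Left partner first. C7 carries a fluorophenyl ring and is triply bonded to N4. N4 has a formal positive charge. Next to it stands C9, a methylene end with a formal negative charge. Now the right partner. C1 carries the other fluorophenyl ring. C6 is the terminal carbon, bears a hydrogen, and is triply bonded to C1. So each partner has one reacting carbon with a ring on it. C7 and C1 carry the rings. C9 and C6 carry hydrogens and no ring.

The step drawn here, read from left to right, is a 1,3-dipolar cycloaddition of a nitrile ylide to an alkyne.

Now the bonds. I read the labels across the arrow. C7-C6 forms. C9-C1 forms. That makes two new bonds, and they close a ring. The ring of the product has five atoms, one of them nitrogen. The two fluorophenyl rings stay outside it. C6-C1 and C7-N4 are each drawn triple on the left and double on the right. C9 and N4 are joined by a single line on both sides. The product is drawn with no formal charge on N4 or C9.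

That is all the drawing gives me. I need energies now, and a measure for the bonds. What follows is electronic energy at B3LYP-D3(BJ)/def2-SVP in the gas phase wherever nothing else is named, with each barrier counted from the complex of the two partners. By bond order is meant the Wiberg bond order in the IAO basis.

I follow the path from the reactant end. I look at the pairs C7-C6 and C9-C1. At 26% of the stretch of the path in which the bonds change the electronic energy at B3LYP-D3(BJ)/def2-SVP in the gas phase is 9.7 kcal/mol above the complex of the two partners, with C7-C6 at 2.39 Å (bond order 0.21), C9-C1 at 2.65 Å (0.14).

Where does the transition state lie? The transition state comes at 29% of the stretch of the path in which the bonds change.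

How far have the bond changes come at that saddle point? Judged by how far the bond changes have come at the transition state, 18% on average (under 40% early, over 60% late), the transition state is early; the per cent of the stretch says where it lies on the way, which is another measure.

How high is the climb to it? The calculation finds a barrier in electronic energy above the complex of the two partners at B3LYP-D3(BJ)/def2-SVP in the gas phase that comes to 9.8 kcal/mol. Beside it stands a barrier in electronic energy above the complex of the two partners at ωB97M-V/def2-TZVP//B3LYP-D3(BJ)/def2-SVP in the gas phase that comes to 12.3 kcal/mol.

I go on along the path and stay with C7-C6 and C9-C1. At 50% of the stretch of the path in which the bonds change the electronic energy at B3LYP-D3(BJ)/def2-SVP in the gas phase is 3.3 kcal/mol above the complex of the two partners, with C7-C6 at 2.13 Å (bond order 0.53), C9-C1 at 2.29 Å (0.42). At 50% of that stretch the path is not yet at its end: the energy there lies 92.9 kcal/mol above the minimum at the product end of the path. The step carries a reaction energy of -89.6 kcal/mol in electronic energy between the minima at the two ends of the path at B3LYP-D3(BJ)/def2-SVP in the gas phase.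

Do C7-C6 and C9-C1 change one after the other, or side by side? Along the path C7-C6 and C9-C1 change together.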